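The bonds to be made and broken are named by the labels in `C[CH:5]=[O:4].C[O:8][C:3]#N>>C[O:8][CH:5](C)[O:4][C:3]#N`: C5-O8 and O4-C3 form, O8-C3 breaks. What changes in this step is this: two carbon-oxygen bonds form, a carbon-oxygen bond breaks and a carbon-oxygen double bond becomes a single bond; the class of this step holds steps that start from two molecules, taken from a public data set and computed anew, that share one pattern of such changes with it. The class takes in which changing bonds share an atom and leaves out all else in a structure; in size the members go up to 10 non-hydrogen atoms.

What are the two molecules? The one on the left is acetaldehyde: C5 carries a methyl group and a hydrogen and is joined to O4 by a double bond. The one on the right is methyl cyanate: O8 stands between a methyl group and C3, and C3 ends in a triple bond to nitrogen. Both are open chains with no formal charge.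

What does each reacting atom exchange? O8 parts from C3 and joins C5, taking its methyl group with it. O4 takes up C3, which brings its nitrogen along. C5-O4 drops to a single bond. At the saddle point the reacting atoms C5, O4, C3 and O8 form a ring of four atoms.

What is new in the product? C5 now bears two oxygens, O4 and a methoxy group, beside its methyl group and hydrogen. O4 now links C5 to the cyano group.

Geometries from B3LYP-D3(BJ)/def2-SVP; on them electronic energies in the gas phase, barriers from the separated molecules.

47.8 kcal/mol at B3LYP-D3(BJ)/def2-SVP, 50.1 kcal/mol at ωB97M-V/def2-TZVP: this step's barrier moves by +2.3 kcal/mol between the two. The 102 steps of its class computed alike show +2.9 kcal/mol in the median for that change, eight of ten between +1.4 kcal/mol and +4.6 kcal/mol: this step lies inside that span. Take the barrier at B3LYP-D3(BJ)/def2-SVP of a next step computed alike and add the median of its class; the barrier at ωB97M-V/def2-TZVP should lie within 1.7 kcal/mol of that: the sum lay that near in eight of ten or more of the steps counted. This step's own barriers, 47.8 kcal/mol at B3LYP-D3(BJ)/def2-SVP and 50.1 kcal/mol at ωB97M-V/def2-TZVP, differ by 2.3 kcal/mol; with the median added the sum reads 50.7 kcal/mol and misses by 0.6 kcal/mol: within the allowance. The 102 steps counted include this step.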